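In `O=[C:9]=[C:3](F)F.CC[C:2]#[C:5]c1ccoc1>>CC[C:2]1=[C:5](c2ccoc2)[C:3](F)(F)[C:9]1=O` two bonds have to be made, C3-C5 and C9-C2, and none is drawn as broken. C3-C9 drops to a single bond, and C2-C5, triple in the alkyne, ends as the double bond of the new ring. The step drawn here, read from left to right, is a [2+2] cycloaddition of a ketene with an alkyne to a cyclobutenone. How high is the barrier of this step, and what does that height refer to? Which kind of energy is quoted, and from which starting point is it counted? The setting, unless another is named: electronic energy, ωB97M-V/def2-TZVP//B3LYP-D3(BJ)/def2-SVP, the gas phase, with a barrier measured from the separated molecules. In this setting the calculation finds a 2.6 kcal/mol barrier at ωB97M-V/def2-TZVP//B3LYP-D3(BJ)/def2-SVP in the gas phase, in electronic energy, above the separated molecules. What happens to the number once the vibrations enter? With zero-point energy the step shows a 3.2 kcal/mol barrier at ωB97M-V/def2-TZVP//B3LYP-D3(BJ)/def2-SVP in the gas phase, in electronic energy with zero-point energy, above the separated molecules. Going from electronic energy to electronic energy with zero-point energy at B3LYP-D3(BJ)/def2-SVP in the gas phase moves the barrier, counted from the separated molecules, by 0.6 kcal/mol: the two values count as about the same. The enthalpy of activation is the difference in enthalpy between the transition state and the starting point of the count; it contains the zero-point and thermal energies of both. Here the step shows a 2.9 kcal/mol barrier at ωB97M-V/def2-TZVP//B3LYP-D3(BJ)/def2-SVP in the gas phase, in enthalpy, above the separated molecules. Going from electronic energy to enthalpy at B3LYP-D3(BJ)/def2-SVP in the gas phase moves the barrier, counted from the separated molecules, by 0.3 kcal/mol: the two values count as about the same. What does free energy make of the same saddle point? The harmonic treatment yields a 15.5 kcal/mol barrier at ωB97M-V/def2-TZVP//B3LYP-D3(BJ)/def2-SVP in the gas phase, in free energy (harmonic, 1 atm), above the separated molecules. Going from electronic energy to free energy (harmonic, 1 atm) at B3LYP-D3(BJ)/def2-SVP in the gas phase raises the barrier, counted from the separated molecules, by 12.9 kcal/mol. The treatment of the low modes after Grimme yields a 16.3 kcal/mol barrier at ωB97M-V/def2-TZVP//B3LYP-D3(BJ)/def2-SVP in the gas phase, in free energy (low modes after Grimme, 1 atm), above the separated molecules. The standard state is the next variable, and the harmonic treatment now gives a 13.6 kcal/mol barrier at ωB97M-V/def2-TZVP//B3LYP-D3(BJ)/def2-SVP in the gas phase, in free energy (harmonic, 1 M), above the separated molecules. The treatment after Grimme gives a 14.4 kcal/mol barrier at ωB97M-V/def2-TZVP//B3LYP-D3(BJ)/def2-SVP in the gas phase, in free energy (low modes after Grimme, 1 M), above the separated molecules. One question remains: from where is the count made? The two molecules meet in a complex at the reactant end of the path, a minimum of its own. Counted from there, the step shows a 6.4 kcal/mol barrier at ωB97M-V/def2-TZVP//B3LYP-D3(BJ)/def2-SVP in the gas phase, in electronic energy, above the complex of the two partners. The same zero in free energy gives an 8.5 kcal/mol barrier at ωB97M-V/def2-TZVP//B3LYP-D3(BJ)/def2-SVP in the gas phase, in free energy (low modes after Grimme, 1 atm), above the complex of the two partners. Counted from the complex of the two partners the barrier in electronic energy at B3LYP-D3(BJ)/def2-SVP in the gas phase is 6.2 kcal/mol higher than counted from the separated molecules. One caution: in a basis of this size each partner borrows the other's basis functions once the two are close, which lowers the complex and the transition state by a few kcal/mol against the separated molecules (basis-set superposition). Where does the step lead? The step has a -73.2 kcal/mol reaction energy at ωB97M-V/def2-TZVP//B3LYP-D3(BJ)/def2-SVP in the gas phase, in electronic energy, between the minima at the two ends of the path. The path has a -70.9 kcal/mol reaction energy at B3LYP-D3(BJ)/def2-SVP in the gas phase, in electronic energy, between the minima at the two ends of the path.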